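Four atoms form the ring at the saddle point of the step `C=[CH:3][C:6](N)(O)[C:7](C)=O>>C=[C:3]=[C:6](N)O.C[CH:7]=O`: C3, H3, C7 and C6. In the reactant, C6 carries an amino group and a hydroxyl group and is bonded to both C3 and C7. C3 is the inner carbon of the vinyl group and bears H3, while C7 is the carbonyl carbon of the acetyl group. On the right of the arrow stand `C=[C:3]=[C:6](N)O`, with its three carbons in a cumulated chain, and `C[CH:7]=O`, in which C7 now bears the former H3. Reading the two sides against each other, H3 passes from C3 to C7. The C3-H3 bond breaks, the C7-H3 bond forms, the C6-C7 bond breaks, and C6-C3 rises to a double bond. Two bonds therefore break and one forms in this step.

The saddle point and the minima on both sides of it were optimised at B3LYP-D3(BJ)/def2-SVP, and the two other levels are single points on those geometries. How high is the barrier at the level of the geometries? What do the two single-point levels give? How far do the numbers differ from level to level? The level is B3LYP-D3(BJ)/def2-SVP in the gas phase and the energies are given in electronic energy, unless something else is named; a barrier is counted from the minimum at the reactant end of the path.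

For the level of the geometries, the calculation gives a barrier in electronic energy above the minimum at the reactant end of the path at B3LYP-D3(BJ)/def2-SVP in the gas phase that comes to 90.0 kcal/mol. The first single point yields a barrier in electronic energy above the minimum at the reactant end of the path at B3LYP/def2-SVP//B3LYP-D3(BJ)/def2-SVP in the gas phase that comes to 89.7 kcal/mol. The second single point, with another functional and another basis set, yields a barrier in electronic energy above the minimum at the reactant end of the path at M06-2X/def2-TZVP//B3LYP-D3(BJ)/def2-SVP in the gas phase that comes to 91.6 kcal/mol.

Now the energy of the whole step, in the same order of levels. The level of the geometries assigns this step a reaction energy in electronic energy between the minima at the two ends of the path at B3LYP-D3(BJ)/def2-SVP in the gas phase that comes to 31.9 kcal/mol. The first single point assigns it a reaction energy in electronic energy between the minima at the two ends of the path at B3LYP/def2-SVP//B3LYP-D3(BJ)/def2-SVP in the gas phase that comes to 29.6 kcal/mol. The second single point assigns it a reaction energy in electronic energy between the minima at the two ends of the path at M06-2X/def2-TZVP//B3LYP-D3(BJ)/def2-SVP in the gas phase that comes to 34.3 kcal/mol.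

What remains is the size of each shift in the barrier. The dispersion term comes first. At B3LYP-D3(BJ)/def2-SVP, in electronic energy, the D3(BJ) dispersion term moves the barrier, counted from the minimum at the reactant end of the path, by 0.3 kcal/mol, which counts as about the same. The second single point has a shift of its own. Set against B3LYP-D3(BJ)/def2-SVP, M06-2X/def2-TZVP//B3LYP-D3(BJ)/def2-SVP raises the barrier, counted from the minimum at the reactant end of the path, by 1.7 kcal/mol, both in electronic energy in the gas phase.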